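Here is today's step, class, and I want you to read it with me from the structures: `O=S(=O)(c1ccccc1)[C:1]([CH:7]=[CH2:4])=[CH2:6].FC(F)[CH:8]=[O:3]>>O=S(=O)(c1ccccc1)[C:1]1=[CH:7][CH2:4][C@@H:8](C(F)F)[O:3][CH2:6]1`. The forecaster's first thought was that neither molecule would be a good donor. As drawn, from left to right, this step is a hetero-Diels-Alder reaction of a diene with a heterodienophile. Partner A is `[CH2:4]=[CH:7][C:1](=[CH2:6])S(=O)(=O)c1ccccc1`, which bears C1, C4, C6 and C7, and partner B is `[O:3]=[CH:8]C(F)F`, which bears O3 and C8.

Get the atoms straight before anything else. C1 carries the sulfonyl group with its phenyl ring. C6 is the methylene end attached to C1, and C4 is the methylene end attached to C7. C8 is the aldehyde carbon, which carries the difluoromethyl group and is double-bonded to O3. Which bonds must change? Two bonds form, C4-C8 and C6-O3. Follow the labels round the product and you count a six-membered ring: C1, C7, C4, C8, O3, C6, and back to C1. In the drawn product C7-C1 rises to a double bond, and C4-C7, C1-C6 and C8-O3 each drop to a single bond.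

Now, what would you forecast from that alone? The forecaster reasoned that the sulfonyl group on C1 would withdraw density from the diene. It reasoned that the difluoromethyl group would make the carbonyl of partner B strongly electrophilic and would do nothing to enrich partner A. The forecaster concluded that the step should lack any strong frontier-orbital bias. It argued that the cost of bringing two molecules together should then come on top of the electronic barrier.

And the two new bonds? The forecaster reasoned that C8 would be the electrophilic site and that C4 would be the nucleophilic end of the diene. It expected C4-C8 to be the shorter contact at the transition state. It expected C6-O3 to lag and to stay the longer contact, with the sulfonyl group making C6 somewhat receptive to O3. The forecaster concluded that the transition state should stand in the middle of the path, with both forming bonds partly developed.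

Now to the calculation. The level is PBE0-D3(BJ)/def2-TZVP//B3LYP-D3(BJ)/def2-SVP in the gas phase, the energies are given in free energy (low modes after Grimme, 1 atm) and a barrier is counted from the separated molecules, unless something else is named. How high is the climb? Begin with the saddle point itself, for which the calculation gives an 8.2 kcal/mol barrier above the separated molecules, in electronic energy at B3LYP-D3(BJ)/def2-SVP in the gas phase. Keeping the structures of the saddle point and of the minima on both sides as B3LYP-D3(BJ)/def2-SVP gave them, the barrier in free energy (low modes after Grimme, 1 atm) above the separated molecules in the gas phase is 25.2 kcal/mol at B3LYP-D3(BJ)/def2-SVP, 24.5 kcal/mol at B3LYP-D3(BJ)/6-31G(d), 32.5 kcal/mol at M06-2X/def2-TZVP, 32.3 kcal/mol at ωB97M-V/def2-TZVP and 28.4 kcal/mol at PBE0-D3(BJ)/def2-TZVP. The blind forecast of 30.0 kcal/mol for the barrier in free energy (low modes after Grimme, 1 atm) above the separated molecules at PBE0-D3(BJ)/def2-TZVP//B3LYP-D3(BJ)/def2-SVP in the gas phase lies 1.6 kcal/mol over the calculated value and counts as a hit. And the far side of the saddle point? There you find a -19.1 kcal/mol reaction energy between the separate, relaxed molecules of the two sides, in free energy (low modes after Grimme, 1 atm) at PBE0-D3(BJ)/def2-TZVP//B3LYP-D3(BJ)/def2-SVP in the gas phase.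

What kind of point is this saddle? It carries a single imaginary frequency of 471i cm-1, and along the path the bonds change in one stage. How long are the new bonds there? The optimised structure has a C4-C8 distance of 2.08 Å at the transition state. The forecast of 2.05 Å for C4-C8 is 0.03 Å shorter than the calculated value and counts as a hit. Turn to the oxygen end, where you read a C6-O3 distance of 2.05 Å. The forecast of 2.25 Å for C6-O3 is 0.20 Å longer than the calculated value. For scale, the finished ring has a C4-C8 distance of 1.53 Å at the product end of the path and a C6-O3 distance of 1.42 Å.

What does it take to bend the two molecules into this arrangement? The electronic distortion energy of partner A at B3LYP-D3(BJ)/def2-SVP in the gas phase, 22.2 kcal/mol, is larger than that of partner B, 13.9 kcal/mol. Set against that stands an electronic interaction energy of -28.0 kcal/mol between the two distorted partners at the transition state at B3LYP-D3(BJ)/def2-SVP in the gas phase.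

One last question: where on the path does the saddle point stand? A word on the terms comes first: by bond order is meant the Wiberg bond order in the IAO basis, by charge the IAO charge, at B3LYP-D3(BJ)/def2-SVP. The computed structure has a bond order of 0.44 for C4-C8 at the transition state and a bond order of 0.33 for C6-O3. C4-C8 has covered 43% of the way to its product bond order, and C6-O3 has covered 34% of the way to its product bond order. The two forming bonds have made 38% of their change in bond order on average. The blind forecast that the transition state would be central does not hold: the transition state is early.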